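I start with what is drawn. The reactant is `N[O:4][C:9](=[O:3])/[C:2](N)=[CH:8]\N`. C9 is a carbonyl carbon: it carries O3 by a double bond and O4 by a single bond, and O4 bears an amino group. C9 is joined to C2, which has an amino group of its own. C2 is double-bonded to C8, and C8 carries a hydrogen and a further amino group.

Now the product, `N[O:4][CH:8](N)[C:2](N)=[C:9]=[O:3]`. O4 sits on C8 there, with its amino group still attached. In bond terms, C9-O4 breaks and C8-O4 forms. C2-C8 drops to a single bond. C9-C2 rises to a double bond. C9 ends up doubly bonded on both sides, and C8 ends up with four single bonds. The reacting atoms O4, C9, C2 and C8 make a ring of four atoms at the transition state.

What would one expect from the structures alone? The forecaster reasoned that the two amino groups push electrons into the carbon chain. It reasoned that a cation left by the departing oxygen would therefore be well supported. The forecaster judged the aminooxy fragment a fair leaving group. A synchronous shift across four centres should be unfavourable, it thought. So the forecaster expected the old bond to oxygen to stretch first and the new one to form afterwards, and it expected a path in two stages over a single transition state. The forecaster thought that the step should cost energy overall, and it expected a late transition state. On the height, it reasoned that such shifts should be costly and that the amino groups would bring the cost down somewhat.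

Now I walk the path. I fix my conventions before any number: the level is B3LYP-D3(BJ)/def2-SVP in the gas phase and the energies are given in electronic energy, unless something else is named; a barrier is counted from the minimum at the reactant end of the path. One more: by bond order is meant the Wiberg bond order in the IAO basis, by charge the IAO charge.

I look at the middle of the stretch and ask where O4 stands between its two carbons. The calculation gives a clear reading: at 50% of the stretch of the path in which the bonds change the electronic energy at B3LYP-D3(BJ)/def2-SVP in the gas phase is 51.5 kcal/mol above the minimum at the reactant end of the path, with C8-O4 at 1.87 Å (bond order 0.43), C9-O4 at 1.65 Å (0.57).

Next I go to the product end and ask the same of O4. There, at 98% of that stretch the energy is 39.7 kcal/mol, with C8-O4 at 1.48 Å (bond order 0.84), C9-O4 at 2.38 Å (0.05).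

Which bond moves when? On the sequence: the blind forecast that C9-O4 would change before C8-O4 along the path does not hold: along the path C8-O4 and C9-O4 change together.

How many stages does the path have? On the shape of the path: the forecast that the path would run in two stages does not hold: the path runs in one stage.

Where does the top sit? On the position of the transition state: the forecast that the transition state would be late does not hold: judged by how far the bond changes have come, the transition state is early.

How high is the top? The calculation gives a 51.8 kcal/mol barrier in electronic energy above the minimum at the reactant end of the path at B3LYP-D3(BJ)/def2-SVP in the gas phase. A second level on the same geometry gives a 51.1 kcal/mol barrier in electronic energy above the minimum at the reactant end of the path at ωB97M-V/def2-TZVP//B3LYP-D3(BJ)/def2-SVP in the gas phase.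

On the height: the blind forecast of 48.0 kcal/mol for the barrier in electronic energy above the minimum at the reactant end of the path at B3LYP-D3(BJ)/def2-SVP in the gas phase came out 3.8 kcal/mol too low.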